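In `C[Si](C)(C)C[N+:9]([BH3-:5])=[CH2:6]>>C[Si](C)(C)C[N:9]([BH2:5])[CH3:6]`, three groups sit on N9 on the left: the boron B5 with its three hydrogens, H5 among them; the methylene carbon C6, joined to N9 by a double bond; and a methylene carbon that links N9 to a silicon bearing three methyl groups. The step drawn here, read from left to right, is a hydride shift from boron to carbon in the Lewis adduct of a borane and an imine. The step starts from the Lewis adduct of the borane and the imine, and the B-N bond stays; the saddle point and the path are computed here for that adduct alone, in the gas phase. The reactant is drawn with two formal charges, positive on N9 and negative on B5. Apart from N9, only hydrogens sit on B5 and on C6. The product is a neutral aminoborane, and neither N9 nor B5 carries a formal charge in it. B5 has two hydrogens there, and C6 is a methyl group on N9. The new bond on the product side is H5-C6, and the bond that is gone is B5-H5: H5 passes from B5 to C6. C6-N9 drops to a single bond. The energies are electronic, in the gas phase; a reaction energy is the difference between the reactant and the product, each at its lowest located minimum; both levels are run on one set of geometries, from B3LYP-D3(BJ)/def2-SVP. At B3LYP-D3(BJ)/def2-SVP this step's reaction energy is -26.4 kcal/mol; at B3LYP-D3(BJ)/def2-TZVP it is -25.3 kcal/mol; the shift is +1.1 kcal/mol. Among the 90 steps counted for this class, the median shift is +1.3 kcal/mol and eight of ten fall between +0.9 kcal/mol and +1.6 kcal/mol; this step, one of those counted, lies inside that span. As to a further step of the class, the estimate of the reaction energy at B3LYP-D3(BJ)/def2-TZVP is the value at B3LYP-D3(BJ)/def2-SVP plus 1.3 kcal/mol, with a margin of 0.4 kcal/mol, as far as that span reaches from the median; the margin tells how well the one level can stand in for the other in this class, not how accurate either is. Applied to this step, the rule turns -26.4 kcal/mol into -25.1 kcal/mol (plus 1.3 kcal/mol); the calculation at B3LYP-D3(BJ)/def2-TZVP has -25.3 kcal/mol; the difference, 0.2 kcal/mol, is inside the margin.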